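What path does the reaction `C[C:7]1=[C:6](c2ccco2)[CH2:8][C:1](=[O:2])[CH2:4]1>>C[C:7]([C:6](c1ccco1)=[CH2:8])=[CH2:4].[C-:1]#[O+:2]` follow, and how high is its barrier?

The reactant is a five-membered ring ketone. The carbonyl carbon C1 carries the oxygen O2 and has a methylene carbon on each side, C4 and C8. C4 is joined to C7, which bears a methyl group. C8 is joined to C6, which bears a furyl ring. C6 and C7 share the ring double bond as drawn. Comparing the two sides, C8-C1 and C4-C1 break, and C1 leaves the ring with O2. C1-O2 rises to a triple bond in carbon monoxide. C8-C6 rises to a double bond, C7-C4 rises to a double bond, and C6-C7 drops to a single bond. The methyl group and the furyl ring stay on the carbon chain of the diene, and C4 and C8 become its two methylene ends.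

As drawn, from left to right, this step is a cheletropic loss of carbon monoxide from a cyclic ketone to a diene.

From the structures one would expect a single transition state and a path with no intermediate. The forecaster reasoned that the reverse addition across the diene ends would be concerted. The forecaster argued that the unsymmetrical substitution would decide the sequence of the two breaking bonds. It reasoned that loosening C4-C1 first would put the furyl ring on a terminus of an allylic system over C4, C7 and C6. That terminus was expected to be the place where the furyl ring would stabilise the system best. Loosening C8-C1 first would leave the furyl ring on the central allylic carbon, which should help much less. The forecaster concluded that C4-C1 should lengthen ahead of C8-C1. The forecaster pictured the carbon monoxide fragment swinging out on C8 until that bond gave way. The forecaster thought that losing two carbon-carbon sigma bonds would be costly, with only the triple bond of carbon monoxide and the conjugation of a diene in return. The forecaster judged that this would place the transition state late with both breaking bonds already long. The furyl and methyl groups were expected to ease the barrier somewhat.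

For the path itself, barriers are counted from the minimum at the reactant end of the path; unless something else is named they are given in electronic energy, in the gas phase, at B3LYP-D3(BJ)/def2-SVP. Charges are IAO charges and bond orders are Wiberg bond orders in the IAO basis. The things to look at along the path are the lengths and bond orders of the two bonds at C1. Where do these two bonds stand near the start? At 1% of the stretch of the path in which the bonds change the electronic energy at B3LYP-D3(BJ)/def2-SVP in the gas phase is 19.1 kcal/mol above the minimum at the reactant end of the path, with C8-C1 at 1.55 Å (bond order 0.93), C4-C1 at 1.61 Å (0.90).

Where does the transition state lie? The transition state lies at 53% of the stretch of the path in which the bonds change. How high is it? The climb comes out as a barrier of 58.1 kcal/mol in electronic energy above the minimum at the reactant end of the path at B3LYP-D3(BJ)/def2-SVP in the gas phase. Beside it stands a barrier of 59.7 kcal/mol in electronic energy above the minimum at the reactant end of the path at ωB97M-V/def2-TZVP//B3LYP-D3(BJ)/def2-SVP in the gas phase. On the height of the climb, the blind forecast of 48.0 kcal/mol for the barrier in electronic energy above the minimum at the reactant end of the path at B3LYP-D3(BJ)/def2-SVP in the gas phase was 10.1 kcal/mol too low. As to the place of the saddle point, the blind forecast that the transition state would be late does not hold: judged by how far the bond changes have come, the transition state is central. The forecast that the path would run in one stage holds: along the path the bonds change in one stage.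

Do the two bonds at C1 change together or one after the other? C4-C1 is half changed at 43% of the stretch of the path in which the bonds change; C8-C1 is half changed at 51% of that stretch. The blind forecast that C4-C1 would change before C8-C1 along the path has the numbers leaning in its favour: they put C4-C1 ahead, though not by enough on every measure for a firm call.

The same two bonds are the ones to look at next, on the far side of the saddle point. At 75% of the stretch of the path in which the bonds change the electronic energy at B3LYP-D3(BJ)/def2-SVP in the gas phase is 51.6 kcal/mol above the minimum at the reactant end of the path, with C8-C1 at 2.32 Å (bond order 0.18), C4-C1 at 2.48 Å (0.12).

At 75% of that stretch the path is not yet at its end: the energy there lies 18.4 kcal/mol above the minimum at the product end of the path. The step has a reaction energy in electronic energy between the minima at the two ends of the path at B3LYP-D3(BJ)/def2-SVP in the gas phase that comes to 33.2 kcal/mol. On the same geometries the more reliable ωB97M-V/def2-TZVP gives this step a reaction energy of +27.3 kcal/mol.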